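The bonds to be made and broken carry their atom labels in this reaction: `C=[CH:4][N:1](C)[C:7](=O)[NH2:2]>>C[N:1]=[C:7]=O.C=[CH:4][NH2:2]`. A carbon-nitrogen bond forms, two carbon-nitrogen bonds break and a carbon-nitrogen single bond becomes a double bond: this pattern the step shares with the other members of its class, steps that start from one molecule, all from a public data set, all recomputed alike. In the steps of one class the same bonds change and the same ones share an atom; the members have at most 10 non-hydrogen atoms.

The one starting molecule, `C=[CH:4][N:1](C)[C:7]([NH2:2])=O`, is a urea. N1 carries three groups: a methyl group, the vinyl group through C4, and the carbonyl carbon C7. C7 has a double bond to oxygen and a single bond to N2, and N2 is an amino nitrogen with two hydrogens. C4 is the inner carbon of the vinyl group, with one hydrogen and a double bond to the terminal methylene carbon. N2 and C4 stand at the two ends of the chain of atoms N2, C7, N1, C4, three bonds apart. N2-C4 forms and joins those two ends. N1-C4 breaks, C7-N2 breaks, and N1-C7 rises to a double bond. At the saddle point the reacting atoms N1, C7, N2 and C4 form a ring of four atoms. Two molecules come apart from there. One is methyl isocyanate, `C[N:1]=[C:7]=O`, in which N1 now bears only the methyl group and C7, and C7 has double bonds to N1 and to oxygen. The other is vinylamine, `C=[CH:4][NH2:2]`, in which C4 now bears the amino nitrogen N2.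

On geometries from B3LYP-D3(BJ)/def2-SVP throughout: electronic energies in the gas phase, with barriers from the minimum at the reactant end of the path. From M06-2X/def2-TZVP to ωB97M-V/def2-TZVP this step's barrier goes from 70.7 kcal/mol to 69.1 kcal/mol: by -1.6 kcal/mol. The class's own record, 162 steps computed alike: a median move of -1.2 kcal/mol, eight of ten from -1.9 kcal/mol to -0.5 kcal/mol: this step lies inside that span. Add the class's median to a barrier at M06-2X/def2-TZVP: in eight of ten or more of these steps the sum lay within 0.7 kcal/mol of the barrier at ωB97M-V/def2-TZVP; on a next step of the class allow for as much. Taken as it is, this step's barrier at M06-2X/def2-TZVP misses the one at ωB97M-V/def2-TZVP by 1.6 kcal/mol; the class's median added gives a sum of 69.5 kcal/mol, 0.4 kcal/mol away: within the allowance. This step is itself among the 162 steps counted.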